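Start with the chloro member as drawn: `Clc1ccc(/[CH:8]=[S+:5]/[O-:1])cc1.Cl[C:7]#[CH:6]>>Clc1ccc([C@H:8]2[S:5][O:1][C:7](Cl)=[CH:6]2)cc1`. The first partner, `[O-:1]/[S+:5]=[CH:8]/c1ccc(Cl)cc1`, has a chlorophenyl group on C8, with S5 next to it and O1 at the end of the chain. S5 carries a formal plus charge and O1 a formal minus charge. The alkyne of this member, `[CH:6]#[C:7]Cl`, has a hydrogen on C6 and a chlorine on C7. In the other member the alkyne is `[CH:6]#[C:7]C(F)(F)F`: C6 keeps its hydrogen, and a trifluoromethyl group stands on C7 in place of the chlorine. The chlorophenyl partner is the same in both reactions. The change sits directly on a reacting atom. Two new bonds form, C8-C6 and O1-C7.

The forecaster reasoned that the filled orbital of the three-atom partner would feed the empty orbital of the alkyne. It reasoned that a trifluoromethyl group should lower that empty orbital by a strong pull through the bonds and should leave C6 the better place of attack. The forecaster judged chlorine a weaker activator, and it reasoned that the lone pairs of chlorine would push density back into the triple bond. It also expected those lone pairs to repel the oxygen coming in at C7. The forecaster concluded that the trifluoromethyl member would have the lower barrier and guessed the size of the gap.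

The level is ωB97M-V/def2-TZVP//B3LYP-D3(BJ)/def2-SVP in the gas phase and the energies are given in electronic energy, unless something else is named; a barrier is counted from the separated molecules. Taking the direction of the effect to begin with, the blind forecast that the trifluoromethyl member would have the lower barrier holds: the barrier in electronic energy above the separated molecules at ωB97M-V/def2-TZVP//B3LYP-D3(BJ)/def2-SVP in the gas phase for the chloro member, 19.4 kcal/mol, is higher than that for the trifluoromethyl member, 17.0 kcal/mol. The blind forecast of 2.5 kcal/mol for the gap by which the trifluoromethyl member would lie below the other, both barriers taken in electronic energy above the separated molecules at ωB97M-V/def2-TZVP//B3LYP-D3(BJ)/def2-SVP in the gas phase, came out 0.1 kcal/mol too large, which counts as a hit. From one member to the other, the barrier in electronic energy above the separated molecules at ωB97M-V/def2-TZVP//B3LYP-D3(BJ)/def2-SVP in the gas phase of the chloro member lies 2.4 kcal/mol above that of the trifluoromethyl member. Beside this stands a second pair of barriers, where the barrier in electronic energy above the separated molecules at B3LYP-D3(BJ)/def2-SVP in the gas phase for the trifluoromethyl member, 8.3 kcal/mol, is lower than that for the chloro member, 11.0 kcal/mol.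

Now the transition states of the two members. The group sits on C7. The bond to ask about next is O1-C7. O1-C7 at the transition state of the chloro member, 2.19 Å, is longer than that bond at the transition state of the trifluoromethyl member, 2.09 Å. Then comes C6, the neighbour of C7. The optimised structures have C8-C6 at 2.22 Å at the transition state of the chloro member, and beside it C8-C6 at 2.25 Å at the transition state of the trifluoromethyl member.

Before going on, by bond order is meant the Wiberg bond order in the IAO basis, at B3LYP-D3(BJ)/def2-SVP. How far has each new bond come by the transition state? The two members are about the same in the share of its change in bond order that C8-C6 has made and the share of its change in bond order that O1-C7 has made, all at the transition state. As for the place of the saddle point on the path, the transition state is early in both members.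

The step ends at the rings `ClC1=C[C@@H](c2ccc(Cl)cc2)SO1` and `FC(F)(F)C1=C[C@H](c2ccc(Cl)cc2)SO1`, and the reaction energy in electronic energy between the separate, relaxed molecules of the two sides at ωB97M-V/def2-TZVP//B3LYP-D3(BJ)/def2-SVP in the gas phase for the trifluoromethyl member, -56.2 kcal/mol, is higher than that for the chloro member, -57.7 kcal/mol.

And the O1-C7 distance at the transition state: does it go along with the barrier here?

In this pair the lower barrier in electronic energy above the separated molecules at ωB97M-V/def2-TZVP//B3LYP-D3(BJ)/def2-SVP in the gas phase goes with the shorter O1-C7 distance at the transition state.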